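A forecaster handed this case sees the drawn structures, the list of bonds that change, the level, the medium and the question asked, and no number from the calculation. The reaction in front of it is `C[C@@:7]1(c2ccc(C(F)(F)F)cc2)[CH:5]=[CH:2][CH2:8][S:1]1(=O)=O>>C/[C:7](c1ccc(C(F)(F)F)cc1)=[CH:5]\[CH:2]=[CH2:8].O=[S:1]=O`. As drawn, from left to right, this step is a cheletropic loss of sulfur dioxide from a 3-sulfolene to a diene.

The drawing alone gives a good deal. The ring of the reactant has five atoms: S1, C7, C5, C2 and C8. S1 carries two oxygens besides its two ring carbons. C7 carries a methyl group and an aryl ring bearing a trifluoromethyl group, C8 is a methylene end, and C5 and C2 share the ring's double bond. One molecule enters, and two leave: the diene and sulfur dioxide. On the way C7-S1 and C8-S1 break, C7-C5 and C2-C8 each rise to a double bond, and C5-C2 drops to a single bond. The drawing gives no height for the climb and no distance for either breaking bond at its top.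

The forecaster judged that the two breaking bonds would be unequal. It reasoned that partial radical or cationic character at C7 would find help from the aryl ring and the methyl group. The forecaster thought that C8 would gain no such help. From this the forecaster expected C7-S1 to be clearly longer than C8-S1 at the top of the climb. The forecaster argued that both bonds should still be stretched well beyond their starting lengths, since the gain of diene conjugation would come only once both ends had loosened. The forecaster reasoned that the barrier would depend on how far the ring must be pried open before the new conjugation and the departing sulfur dioxide could repay the lost bonds. It also thought that the benzylic substitution at C7 would lower that barrier somewhat. The forecaster pictured a geometry roughly midway between closed ring and free diene, and it concluded that the transition state would be central.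

The calculation can now be taken up, beginning with the two bonds that break, as they stand in the intact ring. The optimised ring has C7-S1 at 1.92 Å at the reactant end of the path, next to C8-S1 at 1.84 Å.

The next matter is the top of the climb, and the bond at C7 comes up for inspection there. The computed structure has C7-S1 at 2.45 Å at the transition state. The forecast of 2.55 Å for C7-S1 is 0.10 Å longer than the calculated value and counts as a hit. At the methylene end the calculation has C8-S1 at 2.28 Å. The forecast of 2.25 Å for C8-S1 is 0.03 Å shorter than the calculated value and counts as a hit. Side by side, C8-S1 at the transition state, 2.28 Å, is shorter than C7-S1, 2.45 Å. The path runs in one stage, with a single imaginary frequency of 310i cm-1.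

From the geometry the account passes to the height of that climb. Barriers are counted from the minimum at the reactant end of the path; unless something else is named they are given in free energy (harmonic, 1 M), in the gas phase, at ωB97M-V/def2-TZVP//B3LYP-D3(BJ)/def2-SVP. For this step the calculation arrives at a barrier of 30.3 kcal/mol in free energy (harmonic, 1 M) above the minimum at the reactant end of the path at ωB97M-V/def2-TZVP//B3LYP-D3(BJ)/def2-SVP in the gas phase. The blind forecast of 31.0 kcal/mol for the barrier in free energy (harmonic, 1 M) above the minimum at the reactant end of the path at ωB97M-V/def2-TZVP//B3LYP-D3(BJ)/def2-SVP in the gas phase lies 0.7 kcal/mol over the calculated value and counts as a hit. The same path carries a reaction energy of 6.3 kcal/mol in free energy (harmonic, 1 M) between the minima at the two ends of the path at ωB97M-V/def2-TZVP//B3LYP-D3(BJ)/def2-SVP in the gas phase.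

What remains is how far each bond has come on its way from ring to fragments. The bond orders are of Wiberg's kind, in the IAO basis and the charges are IAO charges, at B3LYP-D3(BJ)/def2-SVP. The two bonds to sulfur show a C7-S1 bond order of 0.25 at the transition state and a C8-S1 bond order of 0.36. Within the carbon chain the computed values are a C7-C5 bond order of 1.31, a C2-C8 bond order of 1.36 and a C5-C2 bond order of 1.52. Sulfur itself carries a charge of 1.86 e on S1 at the reactant end of the path and a charge of 1.48 e on S1 at the transition state, and the methylene end has a charge of -0.44 e on C8 at the reactant end of the path and a charge of -0.34 e on C8 at the transition state. The motion across the top of the climb divides between the two bonds to sulfur: C7-S1 makes up 26% of the stretching of the two breaking bonds in the imaginary mode, and C8-S1 makes up 74% of the stretching of the two breaking bonds in the imaginary mode. In terms of bond order, C7-S1 stands at 65% of its change in bond order at the transition state, while C8-S1 stands at 52% of its change in bond order. On average the two breaking bonds stand at 58% of their change in bond order. The step has a synchronicity of 0.89 at the transition state. On the place of this structure along the path, the blind forecast that the transition state would be central holds: the transition state is central.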